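`Cl/[CH:8]=[CH:4]/[CH:3]=[CH2:9].NC(=O)[CH:6]=[CH2:2]`

Let us start with the bonds. C9-C6 forms and C8-C2 forms; those are the two new links between the chlorodiene `[CH2:9]=[CH:3]/[CH:4]=[CH:8]/Cl` and the acrylamide `[CH2:2]=[CH:6]C(N)=O`. Inside the diene, C9-C3 drops to a single bond and C4-C8 drops to a single bond, while C3-C4 rises to a double bond. In the amide partner, C6-C2 drops to a single bond. With labels on the board the whole step is `Cl/[CH:8]=[CH:4]/[CH:3]=[CH2:9].NC(=O)[CH:6]=[CH2:2]>>NC(=O)[C@H:6]1[CH2:9][CH:3]=[CH:4][C@H:8](Cl)[CH2:2]1`.

We read the connectivity off the drawing. C8 carries the chlorine, and it joins C2, the methylene end of the alkene. C6 carries the amide group, and it joins C9, the methylene end of the diene. The product `NC(=O)[C@H]1CC=C[C@H](Cl)C1` is a cyclohexene. At the saddle point the reacting atoms form a ring of six, the diene is s-cis, and the approach is exo.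

Now we need an energy, and with it a convention: what follows is electronic energy at B3LYP-D3(BJ)/def2-SVP in the gas phase wherever nothing else is named, with each barrier counted from the separated molecules. The saddle point and the minima on both sides are optimised at that level, and every other level we write down is a single point on those geometries.

How high is the barrier there, and what does the step give back? For the climb we write down a barrier of 10.7 kcal/mol in electronic energy above the separated molecules at B3LYP-D3(BJ)/def2-SVP in the gas phase. Across the whole step the calculation finds a reaction energy in electronic energy between the separate, relaxed molecules of the two sides at B3LYP-D3(BJ)/def2-SVP in the gas phase that comes to -48.7 kcal/mol.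

What happens to this number when only the basis set is exchanged? We get a barrier of 10.4 kcal/mol in electronic energy above the separated molecules at B3LYP-D3(BJ)/6-31G(d)//B3LYP-D3(BJ)/def2-SVP in the gas phase. Against the geometry's own level, going from B3LYP-D3(BJ)/def2-SVP to B3LYP-D3(BJ)/6-31G(d)//B3LYP-D3(BJ)/def2-SVP, in electronic energy in the gas phase, moves the barrier, counted from the separated molecules, by 0.3 kcal/mol, which counts as about the same.

Next on the board is another name. Here the single points yield a barrier of 14.0 kcal/mol in electronic energy above the separated molecules at M06-2X/6-311+G(d,p)//B3LYP-D3(BJ)/def2-SVP in the gas phase. As a shift, going from B3LYP-D3(BJ)/def2-SVP to M06-2X/6-311+G(d,p)//B3LYP-D3(BJ)/def2-SVP, in electronic energy in the gas phase, raises the barrier, counted from the separated molecules, by 3.3 kcal/mol. For the step as a whole this level has a reaction energy in electronic energy between the separate, relaxed molecules of the two sides at M06-2X/6-311+G(d,p)//B3LYP-D3(BJ)/def2-SVP in the gas phase that comes to -50.3 kcal/mol.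

One level remains. It comes with a barrier of 16.9 kcal/mol in electronic energy above the separated molecules at ωB97X-D/6-311+G(d,p)//B3LYP-D3(BJ)/def2-SVP in the gas phase. We also note a reaction energy in electronic energy between the separate, relaxed molecules of the two sides at ωB97X-D/6-311+G(d,p)//B3LYP-D3(BJ)/def2-SVP in the gas phase that comes to -51.1 kcal/mol. And for the shift, going from B3LYP-D3(BJ)/def2-SVP to ωB97X-D/6-311+G(d,p)//B3LYP-D3(BJ)/def2-SVP, in electronic energy in the gas phase, raises the barrier, counted from the separated molecules, by 6.2 kcal/mol.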